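`O=c1o[cH:7][cH:5][cH:8][c:3]1Cl.COB(OC)[C:9]#[CH:2]`

Two bonds have to be made, C3-C9 and C7-C2, and no bond has to be broken outright. The reaction as drawn is `O=c1o[cH:7][cH:5][cH:8][c:3]1Cl.COB(OC)[C:9]#[CH:2]>>COB(OC)[C:9]1=[CH:2][C@@H:7]2OC(=O)[C@@:3]1(Cl)[CH:8]=[CH:5]2`. The step drawn here, read from left to right, is a Diels-Alder reaction of a 2-pyrone with an alkyne.

Start with the six-membered ring on the left. It holds one ring oxygen with a carbonyl carbon next to it. C3 sits beside that carbonyl carbon and carries the chlorine. C7 sits on the other side of the ring oxygen and carries a hydrogen. C8 and C5 lie between C3 and C7. In the second partner, C9 carries the boron with its two methoxy groups, and C2 is the end of the triple bond, with one hydrogen on it. So C3 has to link up with the carbon that holds boron, and C7 with the carbon that holds hydrogen.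

Other bonds change in the drawing as well. C9-C2 drops from a triple to a double bond. C3-C8 drops to a single bond, C5-C7 drops to a single bond, and C8-C5 rises to a double bond. The ring oxygen and the carbonyl group stay on as a bridge between C3 and C7, and the chlorine stays on C3.

Two notes on the numbers. Unless something else is named, an energy here is an electronic energy at B3LYP-D3(BJ)/def2-SVP in the gas phase, and a barrier is counted from the complex of the two partners. And the bond orders are of Wiberg's kind, in the IAO basis.

Where on this path does the transition state lie? The transition state lies at 33% of the stretch of the path in which the bonds change. How high is that pass? The climb to it comes out as a 22.9 kcal/mol barrier in electronic energy above the complex of the two partners at B3LYP-D3(BJ)/def2-SVP in the gas phase. Right beside it stands a 26.2 kcal/mol barrier in electronic energy above the complex of the two partners at ωB97M-V/def2-TZVP//B3LYP-D3(BJ)/def2-SVP in the gas phase.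

Do C7-C2 and C3-C9 form together, or one after the other? Along the path C7-C2 changes before C3-C9. The path has a single stage. Which of the two has come further at the transition state? At the transition state, C3-C9 is less advanced than C7-C2. Where does each reach half of its change? C7-C2 reaches half of its change at 34% of the stretch of the path in which the bonds change, and C3-C9 reaches half of its change at 59% of that stretch.

Now look at C7-C2 and C3-C9 along the way. 51% into the stretch of the path in which the bonds change, the electronic energy at B3LYP-D3(BJ)/def2-SVP in the gas phase stands at 17.0 kcal/mol above the complex of the two partners; C3-C9 is 2.43 Å long (bond order 0.40), C7-C2 is 1.67 Å long (0.80). C3 and C9 are the atoms to keep in view from here. 98% into that stretch the energy stands at -10.9 kcal/mol; C3-C9 is 1.67 Å long (bond order 0.87), C7-C2 is 1.53 Å long (0.97). At 98% of that stretch the path is not yet at its end: the energy there lies 11.2 kcal/mol above the minimum at the product end of the path. The calculation gives a reaction energy in electronic energy between the minima at the two ends of the path at B3LYP-D3(BJ)/def2-SVP in the gas phase that comes to -22.1 kcal/mol.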